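Notes on `[N-:5]=[N+:2]=[O:9].COC(OC)/[CH:4]=[CH:1]\C>>COC(OC)[C@H:4]1[O:9][N:2]=[N:5][C@H:1]1C`, reading the groups at the reacting atoms straight off the drawing. In the alkene `COC(OC)/[CH:4]=[CH:1]\C`, C4 bears one hydrogen and a carbon carrying two methoxy groups, while C1 bears one hydrogen and a methyl group; these two substituents stand cis across C4-C1. In `[N-:5]=[N+:2]=[O:9]` the chain runs from N5 through N2 to O9, with the formal negative charge on terminal N5, the formal positive charge on central N2, and no formal charge on terminal O9. The step drawn here, read from left to right, is a 1,3-dipolar cycloaddition of nitrous oxide to an alkene. Two bonds form: O9-C4 and N5-C1. Oxygen goes to the alkene carbon next to the two methoxy groups, and the terminal nitrogen goes to the carbon with the methyl group. C4-C1 drops to a single bond. O9-N2 drops to a single bond. The product `COC(OC)[C@H:4]1[O:9][N:2]=[N:5][C@H:1]1C` has a new five-membered ring with a nitrogen-nitrogen double bond and no formal charges, and C4 and C1 are drawn as stereocentres. Both barriers are electronic energies in the gas phase, counted from the separated molecules, on geometries from B3LYP-D3(BJ)/def2-SVP. 22.9 kcal/mol at B3LYP-D3(BJ)/def2-SVP, 28.1 kcal/mol at ωB97M-V/def2-TZVP: this step's barrier moves by +5.2 kcal/mol between the two. Computed alike, 284 steps of its class show a median move of +5.4 kcal/mol; the middle eight tenths reach from +4.5 kcal/mol to +6.1 kcal/mol: this step lies inside that span. What carries over to a next step computed alike is the barrier at B3LYP-D3(BJ)/def2-SVP plus the class's median, with an allowance of 0.9 kcal/mol, as an estimate of the barrier at ωB97M-V/def2-TZVP: no fewer than eight of ten counted steps lay within the allowance. The bare distance between this step's two barriers is 5.2 kcal/mol; after the median is added the sum, 28.3 kcal/mol, stands 0.2 kcal/mol away, within the allowance. The 284 steps counted include this step.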